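The bonds to be made and broken carry the atom labels of the reaction `C/[N:8]=[N+:9](\C)[N-:7]c1cccc(F)c1.C[C:5]#[CH:3]>>C[N:8]1[N:9](C)[N:7](c2cccc(F)c2)[CH:3]=[C:5]1C`. The step drawn here, read from left to right, is a 1,3-dipolar cycloaddition of an azimine to an alkyne. Two bonds form, N8-C5 and N7-C3. The azimine `C/[N:8]=[N+:9](\C)[N-:7]c1cccc(F)c1` is an open chain of three nitrogen atoms, in the sequence N8, N9, N7. N8 is an end atom of the chain; it bears a methyl group and is joined to the central atom N9 by a double bond. N9 bears another methyl group and the formal positive charge. N7, the other end atom, bears the formal negative charge and a phenyl ring with fluorine in the meta position. N9-N7 is drawn as a single bond on both sides of the reaction. The alkyne `[CH:3]#[C:5]C` is propyne, with a triple bond between C3 and C5. C3 is the terminal carbon and bears a hydrogen atom, and C5 is the internal carbon and bears a methyl group. The pairing of the reacting atoms is definite as drawn: N8, the end with the methyl group, bonds to C5, the carbon with the methyl group, and N7, the end with the aryl group, bonds to C3, the carbon with the hydrogen atom. N8-N9 drops to a single bond, and C5-C3 drops to a double bond. The product `C[C:5]1=[CH:3][N:7](c2cccc(F)c2)[N:9](C)[N:8]1C` holds a new five-membered ring of three nitrogen and two carbon atoms, with the double bond between C3 and C5 as its one multiple bond, and it carries neither of the formal charges of the azimine. Its ring atoms bear the substituents they brought along: a methyl group each on N8, N9 and C5, the aryl group on N7 and the hydrogen atom on C3. B3LYP-D3(BJ)/def2-SVP, gas phase, for energies, geometries and harmonic frequencies alike; in this class two molecules meet at the saddle point, and both barriers count from the separated molecules. Vibrations keep half a quantum each even at absolute zero: the zero-point energy; its change on the way to the saddle point goes into the barrier. A correction of +1.0 kcal/mol leads from 14.6 kcal/mol in electronic energy to 15.6 kcal/mol with zero-point energy. Four in five of 338 counted reactions of the class show a correction from +0.7 kcal/mol to +1.3 kcal/mol, median +1.0 kcal/mol. For a further reaction of the class: its electronic barrier plus 1.0 kcal/mol, margin 0.3 kcal/mol: enough in at least four of five counted reactions. Here: 14.6 kcal/mol plus 1.0 kcal/mol makes 15.6 kcal/mol, against 15.6 kcal/mol computed: 0.0 kcal/mol apart, inside the margin.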